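Take first what the drawing itself shows: `CS(=O)(=O)[N:3]=[N+:1]=[N-:6].CO[CH:9]=[CH2:8]>>CO[C@@H:9]1[N:3](S(C)(=O)=O)[N:1]=[N:6][CH2:8]1`. On the left, a methanesulfonyl group sits on N3, at one end of the azide chain. N1 stands in the middle with the formal positive charge, and N6 stands at the far end with the formal negative charge. In the other molecule a methoxy group sits on C9, and C8 is the methylene end of the double bond. On the right, N3 is bonded to C9 and N6 to C8, so a ring of five atoms closes, with each group still on its original atom. Two new bonds, N3-C9 and N6-C8, form. C9-C8 drops to a single bond. N3-N1 drops to a single bond as well.

The step drawn here, read from left to right, is a 1,3-dipolar cycloaddition of an azide to an alkene.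

How high is the barrier of this step? And which barrier is meant: what kind of energy, at what level, in what medium? A sceptic fixes the terms at the outset: unless the sentence names something else, read every energy as electronic energy at ωB97M-V/def2-TZVP on geometries from B3LYP-D3(BJ)/def2-SVP in the gas phase and every barrier as measured from the separated molecules. On those terms the step has a barrier of 15.6 kcal/mol at ωB97M-V/def2-TZVP//B3LYP-D3(BJ)/def2-SVP in the gas phase, in electronic energy, above the separated molecules.

Does the zero-point energy alter that figure? The calculation yields a barrier of 16.6 kcal/mol at ωB97M-V/def2-TZVP//B3LYP-D3(BJ)/def2-SVP in the gas phase, in electronic energy with zero-point energy, above the separated molecules.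

The enthalpy of activation is the enthalpy of the saddle point minus the enthalpy of the separated molecules. This step has a barrier of 16.1 kcal/mol at ωB97M-V/def2-TZVP//B3LYP-D3(BJ)/def2-SVP in the gas phase, in enthalpy, above the separated molecules. The barrier, counted from the separated molecules, moves by 0.5 kcal/mol when enthalpy takes the place of electronic energy at B3LYP-D3(BJ)/def2-SVP in the gas phase: the two values count as about the same.

What of free energy? Here the step has a barrier of 29.2 kcal/mol at ωB97M-V/def2-TZVP//B3LYP-D3(BJ)/def2-SVP in the gas phase, in free energy (harmonic, 1 atm), above the separated molecules. The barrier, counted from the separated molecules, rises by 13.6 kcal/mol when free energy (harmonic, 1 atm) takes the place of electronic energy at B3LYP-D3(BJ)/def2-SVP in the gas phase.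

Does the treatment of low modes count? With the Grimme treatment the step shows a barrier of 29.6 kcal/mol at ωB97M-V/def2-TZVP//B3LYP-D3(BJ)/def2-SVP in the gas phase, in free energy (low modes after Grimme, 1 atm), above the separated molecules. The barrier, counted from the separated molecules, rises by 14.0 kcal/mol when free energy (low modes after Grimme, 1 atm) takes the place of electronic energy at B3LYP-D3(BJ)/def2-SVP in the gas phase.

And the standard state? Harmonic free energy gives a barrier of 27.3 kcal/mol at ωB97M-V/def2-TZVP//B3LYP-D3(BJ)/def2-SVP in the gas phase, in free energy (harmonic, 1 M), above the separated molecules. The barrier, counted from the separated molecules, rises by 11.7 kcal/mol when free energy (harmonic, 1 M) takes the place of electronic energy at B3LYP-D3(BJ)/def2-SVP in the gas phase. The Grimme treatment gives a barrier of 27.7 kcal/mol at ωB97M-V/def2-TZVP//B3LYP-D3(BJ)/def2-SVP in the gas phase, in free energy (low modes after Grimme, 1 M), above the separated molecules. The barrier, counted from the separated molecules, rises by 12.1 kcal/mol when free energy (low modes after Grimme, 1 M) takes the place of electronic energy at B3LYP-D3(BJ)/def2-SVP in the gas phase.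

Now keep the geometries and change the method that prices them. One set of structures, the saddle point and the minima on both sides as optimised at B3LYP-D3(BJ)/def2-SVP, gives a barrier in electronic energy above the separated molecules in the gas phase of 8.2 kcal/mol at B3LYP-D3(BJ)/def2-SVP, 8.4 kcal/mol at PBE0-D3(BJ)/def2-SVP, 16.7 kcal/mol at ωB97X-D/def2-TZVP and 15.6 kcal/mol at ωB97M-V/def2-TZVP. How far does each level stand from the one that made the geometries? With B3LYP-D3(BJ)/def2-SVP as the reference, PBE0-D3(BJ)/def2-SVP//B3LYP-D3(BJ)/def2-SVP moves the barrier, counted from the separated molecules, by no more than 0.2 kcal/mol, in electronic energy in the gas phase: the two values count as about the same. With B3LYP-D3(BJ)/def2-SVP as the reference, ωB97X-D/def2-TZVP//B3LYP-D3(BJ)/def2-SVP gives a barrier, counted from the separated molecules, that is 8.5 kcal/mol higher, in electronic energy in the gas phase.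

The medium remains to be tested, with two continuum models for each of two solvents. Acetonitrile comes first. Going from the gas phase to a conductor-like polarizable continuum model of acetonitrile at B3LYP-D3(BJ)/def2-SVP, in electronic energy, moves the barrier, counted from the separated molecules, by 0.7 kcal/mol: the two values count as about the same. Going from the gas phase to the SMD (solvation model based on density) continuum model of acetonitrile at B3LYP-D3(BJ)/def2-SVP, in electronic energy, lowers the barrier, counted from the separated molecules, by 1.1 kcal/mol. Toluene comes next. Going from the gas phase to a conductor-like polarizable continuum model of toluene at B3LYP-D3(BJ)/def2-SVP, in electronic energy, moves the barrier, counted from the separated molecules, by 0.5 kcal/mol: the two values count as about the same. Going from the gas phase to the SMD (solvation model based on density) continuum model of toluene at B3LYP-D3(BJ)/def2-SVP, in electronic energy, lowers the barrier, counted from the separated molecules, by 1.3 kcal/mol.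

Where does the step lead? The step has a -21.6 kcal/mol reaction energy at B3LYP-D3(BJ)/def2-SVP in the gas phase, in electronic energy, between the minima at the two ends of the path. The path ends on a -27.0 kcal/mol reaction energy at ωB97M-V/def2-TZVP//B3LYP-D3(BJ)/def2-SVP in the gas phase, in electronic energy, between the minima at the two ends of the path.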